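Notes to self on `CC(C)(C)[O-:7].C=C[CH2:8][F:2]>>C=C[CH2:8][O:7]C(C)(C)C.[F-:2]`. Start with what is drawn. O7 carries the negative charge and sits on a carbon with three methyl groups. C8 is a methylene carbon bonded to F2 on one side and to a vinyl group on the other. O7-C8 forms and C8-F2 breaks in the same step, and the charge ends up on F2 as free fluoride next to the ether `C=CCOC(C)(C)C`.

What would one say before seeing any number? The forecaster pictured a backside attack with inversion at the carbon. It reasoned that fluoride should leave reluctantly, because the bond to it was thought to be short and strong and the departing anion small and hard. The forecaster argued that the neighbouring vinyl group should conjugate with the reacting carbon at the saddle point and ease the climb. It thought that the strong basicity of the alkoxide should help, while the size of its alkyl group should hamper the approach. The forecaster assumed that a polar medium would stabilise the free anion more than the charge-spread saddle point, which would add to the barrier. For the reaction energy, the forecaster reasoned that the exchange of bonds alone would cost energy, but that moving the charge onto a small, strongly stabilised fluoride should outweigh this and make the step release energy.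

Convention before any energy: barriers are counted from the separated molecules; the geometries were optimised in that medium too; unless something else is named they are given in electronic energy, in a conductor-like polarizable continuum model of acetonitrile, at ωB97M-V/def2-TZVP//B3LYP-D3(BJ)/ma-def2-SVP (with p functions on hydrogen).

For the bare climb the calculation gives a barrier in electronic energy above the separated molecules at ωB97M-V/def2-TZVP//B3LYP-D3(BJ)/ma-def2-SVP (with p functions on hydrogen) in a conductor-like polarizable continuum model of acetonitrile that comes to 15.6 kcal/mol. On that quantity, the blind forecast of 25.0 kcal/mol for the barrier in electronic energy above the separated molecules at ωB97M-V/def2-TZVP//B3LYP-D3(BJ)/ma-def2-SVP (with p functions on hydrogen) in a conductor-like polarizable continuum model of acetonitrile came out 9.4 kcal/mol too high. The two sides of the equation are separated by a -23.6 kcal/mol reaction energy in electronic energy between the separate, relaxed molecules of the two sides at ωB97M-V/def2-TZVP//B3LYP-D3(BJ)/ma-def2-SVP (with p functions on hydrogen) in a conductor-like polarizable continuum model of acetonitrile. The blind forecast of -18.0 kcal/mol for the reaction energy in electronic energy between the separate, relaxed molecules of the two sides at ωB97M-V/def2-TZVP//B3LYP-D3(BJ)/ma-def2-SVP (with p functions on hydrogen) in a conductor-like polarizable continuum model of acetonitrile came out 5.6 kcal/mol too high.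

Now the same saddle point in other kinds of energy, one at a time. Zero-point energy comes next: going from electronic energy to electronic energy with zero-point energy at B3LYP-D3(BJ)/ma-def2-SVP (with p functions on hydrogen) in a conductor-like polarizable continuum model of acetonitrile moves the barrier, counted from the separated molecules, by 0.1 kcal/mol, which counts as about the same. For the thermal step after it, going from electronic energy to enthalpy at B3LYP-D3(BJ)/ma-def2-SVP (with p functions on hydrogen) in a conductor-like polarizable continuum model of acetonitrile moves the barrier, counted from the separated molecules, by 0.2 kcal/mol, which counts as about the same.

The free energy of activation is the free energy of the saddle point minus that of the starting molecules, with thermal and entropic terms included for a stated temperature and standard state.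

In the plain harmonic treatment, going from electronic energy to free energy (harmonic, 1 atm) at B3LYP-D3(BJ)/ma-def2-SVP (with p functions on hydrogen) in a conductor-like polarizable continuum model of acetonitrile raises the barrier, counted from the separated molecules, by 10.2 kcal/mol. The computed result there is a barrier in free energy (harmonic, 1 atm) above the separated molecules at ωB97M-V/def2-TZVP//B3LYP-D3(BJ)/ma-def2-SVP (with p functions on hydrogen) in a conductor-like polarizable continuum model of acetonitrile that comes to 25.8 kcal/mol. With the other handling of the soft vibrations, the saddle point has a barrier in free energy (low modes after Grimme, 1 atm) above the separated molecules at ωB97M-V/def2-TZVP//B3LYP-D3(BJ)/ma-def2-SVP (with p functions on hydrogen) in a conductor-like polarizable continuum model of acetonitrile that comes to 26.7 kcal/mol. Last variable is the standard state, and the number I will quote from these notes is a barrier in free energy (low modes after Grimme, 1 M) above the separated molecules at ωB97M-V/def2-TZVP//B3LYP-D3(BJ)/ma-def2-SVP (with p functions on hydrogen) in a conductor-like polarizable continuum model of acetonitrile that comes to 24.8 kcal/mol.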